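Both reactions join a substituted furan to the same aldehyde, and the drawing of the bromo member shows the atoms involved: `Br[c:1]1o[cH:5][cH:6][cH:8]1.FC(F)C[CH:4]=[O:2]>>FC(F)C[C@@H:4]1[C@@:1]2(Br)O[C@H:5]([CH:6]=[CH:8]2)[O:2]1`. The ring carbon C1 bears bromine in that member. In the methylthio member the furan is `CS[c:1]1[cH:8][cH:6][cH:5]o1`, with the sulfur of the methylthio group on that same carbon. The partner in both is `[O:2]=[CH:4]CC(F)F`, in which C4 is the aldehyde carbon and O2 its oxygen. C5 is the other ring carbon beside the ring oxygen. Two bonds form, C1-C4 and C5-O2. The group that is changed sits directly on C1, an atom that gains a bond.

What should that change do to the barrier? From the structures the forecaster reasoned that the furan would push electron density toward the aldehyde carbon C4. It reasoned that positive character would develop at C1. A methylthio group should support that charge through its lone pairs, and it should also raise the filled frontier orbital of the furan. A bromo group would be a much weaker donor, and it would leave the furan less nucleophilic. The forecaster expected the methylthio member to have the lower barrier, and it expected a clear gap between the two.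

What follows is electronic energy at ωB97M-V/def2-TZVP on geometries from B3LYP-D3(BJ)/def2-SVP in the gas phase, with each barrier counted from the separated molecules, wherever nothing else is named. The blind forecast that the methylthio member would have the lower barrier does not hold: the barrier in electronic energy above the separated molecules at ωB97M-V/def2-TZVP//B3LYP-D3(BJ)/def2-SVP in the gas phase for the methylthio member, 23.9 kcal/mol, is higher than that for the bromo member, 22.7 kcal/mol. On the size of the gap, the blind forecast of 2.5 kcal/mol for the gap by which the methylthio member would lie below the other, both barriers taken in electronic energy above the separated molecules at ωB97M-V/def2-TZVP//B3LYP-D3(BJ)/def2-SVP in the gas phase, came out 3.7 kcal/mol too large. From one member to the other, the barrier in electronic energy above the separated molecules at ωB97M-V/def2-TZVP//B3LYP-D3(BJ)/def2-SVP in the gas phase of the methylthio member lies 1.2 kcal/mol above that of the bromo member.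

What do the two transition states look like? Attention goes to C1-C4, the new bond at the carbon that carries the changed group, and to its partner C5-O2. Bond orders are Wiberg bond orders in the IAO basis and charges are IAO charges, at B3LYP-D3(BJ)/def2-SVP. At the transition state of the bromo member, C5-O2 is less advanced than C1-C4, and at the transition state of the methylthio member, C1-C4 is further along than C5-O2. At the carbon that carries the group, the charge on C1 at the transition state of the methylthio member, 0.04 e, is more negative than that at the transition state of the bromo member, 0.09 e. The two members are about the same in the mean share of their change in bond order that the two forming bonds have made, the charge on C5, the charge on C4, the charge on O2 and the synchronicity, all at the transition state. The transition state is central in both members.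

Where does the step end? The bromo product is `FC(F)C[C@H:4]1[O:2][C@H:5]2[CH:6]=[CH:8][C@:1]1(Br)O2` and the methylthio product is `CS[C@@:1]12[CH:8]=[CH:6][C@@H:5]([O:2][C@H:4]1CC(F)F)O2`. In each, the two new bonds close a ring of five atoms through C1, C4, O2, C5 and the ring oxygen, and C8-C6 rises to a double bond, while C4-O2, C1-C8 and C5-C6 drop to single bonds. The reaction energy in electronic energy between the separate, relaxed molecules of the two sides at ωB97M-V/def2-TZVP//B3LYP-D3(BJ)/def2-SVP in the gas phase for the bromo member, -2.9 kcal/mol, is lower than that for the methylthio member, -0.5 kcal/mol.

One question remains: how far does the comparison of the barriers hang on the method? The barrier in electronic energy above the separated molecules at B3LYP-D3(BJ)/def2-SVP in the gas phase for the bromo member, 20.1 kcal/mol, and that for the methylthio member, 21.1 kcal/mol, are about the same.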